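Take the drawing as it stands: `Br[C@H:4]1[CH:5]=[CH:7][O:3]1>>Br/[CH:4]=[CH:5]/[CH:7]=[O:3]`. What sits on the reacting atoms? Bromine stands on C4, which also carries one hydrogen and is the stereocentre of the left-hand molecule; C5 and C7 carry one hydrogen each, and O3 carries nothing outside the ring. As drawn, from left to right, this step is a four-electron ring opening of a 2H-oxete. What do you have on the left? A four-membered ring of O3, C4, C5 and C7, with a double bond between C5 and C7. And on the right? An open chain, with bromine at one end and an aldehyde group at the other. Which bond is lost? O3-C4 breaks, and with it the ring opens. What is new on the product side? C5-C4 rises to a double bond, C7-C5 drops to a single bond, and O3-C7 rises to a double bond, the carbonyl of the aldehyde group. You can also read the new alkene as drawn: bromine and C7 stand trans across C5-C4, and C4 is no longer a stereocentre. In this class one molecule becomes another; energies, geometries and harmonic frequencies alike come from B3LYP-D3(BJ)/def2-SVP, gas phase; a reaction energy here is the product side's energy less the reactant side's, taken between the reactant and the product, each at its lowest located minimum; 298.15 K, every species an ideal gas at 1 atm. In electronic energy the reaction energy is -29.7 kcal/mol, in free energy -31.0 kcal/mol: this step's correction comes to -1.3 kcal/mol. By itself the entropy term is -1.1 kcal/mol: no molecule is gained or lost, so little free motion is traded for vibration or back; zero-point energy and thermal enthalpy make up the other -0.2 kcal/mol of the correction. Class aside, over 14,077 computed steps in which one molecule becomes another, none larger than 26 non-hydrogen atoms, around a median of 0.0 kcal/mol, four in five of the corrections lie from -1.7 kcal/mol to +2.8 kcal/mol; so a step of no known class is estimated by its electronic reaction energy unchanged, with 2.8 kcal/mol as the margin. In this one class 319 steps are counted: median correction -1.3 kcal/mol, four fifths of them between -2.0 kcal/mol and -0.7 kcal/mol; the step told here stands inside that range. The class's rule gives a further step's reaction energy in free energy as its electronic reaction energy less 1.3 kcal/mol, give or take 0.7 kcal/mol, as far as that range reaches from the median; a margin here is on the correction alone, not on the reaction energy's own accuracy. Here the rule by the count of molecules leaves -29.7 kcal/mol as it stands, and the calculation gives -31.0 kcal/mol: a gap of 1.3 kcal/mol, inside that rule's margin of 2.8 kcal/mol. With the class's median, -29.7 kcal/mol less 1.3 kcal/mol, the estimate for this step, -31.0 kcal/mol, meets the computed value to the tenth; on this step the class's rule is the closer of the two.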